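`O=[C:9]=[N:7][NH:8][CH3:1]`

Question: what does one extra methyl group on the migrating carbon C1 do to the barrier of this ring closure, and what differs at the two transition states?

Read the structures as drawn. In the hydrogen member, `O=[C:9]=[N:7][NH:8][CH3:1]`, C1 is a methyl carbon bonded to N8; N8 carries one hydrogen and is bonded to N7, and N7 is doubly bonded to C9, which is in turn doubly bonded to oxygen. In the product, `O=[C:9]1[N:7]([CH3:1])[NH:8]1`, the atoms N7, N8 and C9 make up a three-membered ring, and C1 sits on N7. Set side by side, the two drawings say that N8-C9 forms, C1-N7 forms and C1-N8 breaks. The methyl member, `C[CH2:1][NH:8][N:7]=[C:9]=O>>C[CH2:1][N:7]1[C:9](=O)[NH:8]1`, has the same skeleton and the same list of changing bonds. The one change is that a hydrogen on C1 is replaced by a methyl group, and C1 becomes the methylene carbon of an ethyl group. The change therefore sits directly on an atom that gives up one bond and receives another.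

The forecaster pictured C1 at the saddle point as bridging both nitrogens while bound weakly to each. It reasoned that such a carbon would be short of electron density and that a methyl group on it should feed some density toward it. The forecaster thought that the reactant would feel the substitution hardly at all. It therefore expected the methyl member to have the lower barrier, with a small gap between the two.

On conventions, barriers are counted from the reactant as the data set optimised it on its own; unless something else is named they are given in electronic energy, in the gas phase, at B3LYP-D3/TZVP. The energies are the RGD1 data set's own, at B3LYP-D3/TZVP; the set assigned each saddle point to its reaction with a trained classifier and reports no path followed from any of them at a DFT level; bond orders and charges are ours, at B3LYP-D3(BJ)/def2-SVP on the data set's geometries. As to which member comes out where, the blind forecast that the methyl member would have the lower barrier holds: the barrier in electronic energy at B3LYP-D3/TZVP in the gas phase (above the reactant as the data set optimised it on its own) for the hydrogen member, 94.1 kcal/mol, is higher than that for the methyl member, 91.0 kcal/mol. For the size of the difference, the blind forecast of 2.0 kcal/mol for the gap by which the methyl member would lie below the other, both barriers taken in electronic energy at B3LYP-D3/TZVP in the gas phase (above the reactant as the data set optimised it on its own), came out 1.1 kcal/mol too small, which counts as a hit. Stated directly, the barrier in electronic energy at B3LYP-D3/TZVP in the gas phase (above the reactant as the data set optimised it on its own) of the methyl member lies 3.1 kcal/mol below that of the hydrogen member.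

Now the transition states, where the reacting atoms form a ring of four atoms in each member. A word on terms: by bond order is meant the Wiberg bond order in the IAO basis, by charge the IAO charge, at B3LYP-D3(BJ)/def2-SVP on the data set's geometries. The changed group stands on C1. The bond to ask about next is C1-N8, the one that breaks: C1-N8 at the transition state of the hydrogen member, 1.97 Å, is shorter than that bond at the transition state of the methyl member, 2.05 Å. Its counterpart is the new bond from the same carbon: C1-N7 at the transition state of the hydrogen member, 1.93 Å, is shorter than that bond at the transition state of the methyl member, 2.02 Å. The ring-closing bond does not involve C1, and here the two members are about the same in the N8-C9 distance and the charge on C9, all at the transition state. Within the hydrogen member, N8-C9 is further along than C1-N7 at the transition state of the hydrogen member, and N8-C9 is further along than C1-N8 at the transition state of the hydrogen member. Within the other, at the transition state of the methyl member, C1-N7 is less advanced than N8-C9, and at the transition state of the methyl member, C1-N8 is further along than C1-N7. On position, the transition state is late in both members.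

The charges on the three atoms of the shift come next. On the carbon, the charge on C1 at the transition state of the methyl member, -0.02 e, is more positive than that at the transition state of the hydrogen member, -0.20 e. On the two nitrogens, the charge on N7 at the transition state of the methyl member, -0.35 e, is more negative than that at the transition state of the hydrogen member, -0.31 e, and the charge on N8 at the transition state of the methyl member, -0.36 e, is more negative than that at the transition state of the hydrogen member, -0.31 e. For the two sides of the step, the reaction energy in electronic energy at B3LYP-D3/TZVP in the gas phase (between the molecules of the two sides, each as the data set optimised it on its own) for the hydrogen member, 22.0 kcal/mol, and that for the methyl member, 22.2 kcal/mol, are about the same.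

Which distance at the transition state goes along with the barrier in this pair?

In this pair the lower barrier in electronic energy at B3LYP-D3/TZVP in the gas phase goes with the longer C1-N7 distance at the transition state.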